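Trust nothing yet except the drawing, and read it slowly: `C[C:6]1=[N+:3]([O-:1])CCC1.c1cc([C:4]#[CH:9])co1>>C[C@:6]12CCC[N:3]1[O:1][CH:9]=[C:4]2c1ccoc1`.

The molecule on the left is a five-membered ring with one nitrogen atom and three methylene groups. C6 is the ring carbon that carries a methyl group, and it is joined by a double bond to N3. A ring methylene group stands next to C6, and another stands next to N3. N3 bears a formal positive charge and holds O1, which bears a formal negative charge. The second molecule has a triple bond between C4 and C9. C4 carries a furan ring, bonded through one of that ring's carbons, and C9 carries a single hydrogen.

Count the atoms on both sides: everything on the left reappears on the right, with nothing lost. The labels say which atoms meet: C6-C4 forms and O1-C9 forms. C6 then holds its methyl group, its ring methylene group, N3 and C4. C6-N3 drops to a single bond, and C4-C9 drops to a double bond. The new ring runs from C6 through N3, O1, C9 and C4 back to C6, and it shares C6-N3 with the old ring. The furan ring stays on C4.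

As drawn, from left to right, this step is a 1,3-dipolar cycloaddition of a nitrone to an alkyne.

The drawing stops there; energies and distances are matters for the calculation. Here the level is B3LYP-D3(BJ)/def2-SVP in the gas phase, energies are told in electronic energy and a barrier is measured from the complex of the two partners, save where something else is named. By bond order is meant the Wiberg bond order in the IAO basis, by charge the IAO charge.

A sceptic asks for distances at once. How far apart do C6 and C4 stand at the opening of the stretch, and O1 and C9? Once 3% of the stretch of the path in which the bonds change lies behind, the electronic energy at B3LYP-D3(BJ)/def2-SVP in the gas phase has come to 7.8 kcal/mol above the complex of the two partners; C6-C4 measures 2.76 Å (bond order 0.04), O1-C9 measures 2.35 Å (0.10).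

Now the saddle point itself, with no credit given in advance. Where does the transition state lie? 41% of the stretch of the path in which the bonds change lies before the transition state. How high is it? The calculation finds a 17.4 kcal/mol barrier above the complex of the two partners, in electronic energy at B3LYP-D3(BJ)/def2-SVP in the gas phase. Beside it stands a 20.0 kcal/mol barrier above the complex of the two partners, in electronic energy at ωB97M-V/def2-TZVP//B3LYP-D3(BJ)/def2-SVP in the gas phase. How far have the bond changes come at that saddle point? Judged by how far the bond changes have come at the transition state, 33% on average (under 40% early, over 60% late), the transition state is early; the per cent of the stretch says where it lies on the way, which is another measure. Along the path the bonds change in one stage.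

One more check on the same atoms. What do C6 and C4, and O1 and C9, measure on the other side of the saddle point? Once 76% of the stretch of the path in which the bonds change lies behind, the electronic energy at B3LYP-D3(BJ)/def2-SVP in the gas phase has come to 3.7 kcal/mol below the complex of the two partners; C6-C4 measures 1.94 Å (bond order 0.70), O1-C9 measures 1.52 Å (0.90). The path goes on beyond the point at 76% of that stretch: the energy there is still 32.4 kcal/mol above the minimum at the product end of the path. The computed step has a reaction energy that comes to -36.1 kcal/mol between the minima at the two ends of the path, in electronic energy at B3LYP-D3(BJ)/def2-SVP in the gas phase.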